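`COc1cccc[c:1]1[O:4][C:7](SC)=[S:5]>>COc1cccc[c:1]1[S:5][C:7](SC)=[O:4]`

`CS[C:7](=[S:5])[O:4][c:1]1ccccc1-c1cc(F)cc(F)c1>>CS[C:7]([S:5][c:1]1ccccc1-c1cc(F)cc(F)c1)=[O:4]`

As drawn, from left to right, either reaction is a 1,3 shift of an aryl group from oxygen to sulfur in O-aryl thiono compounds.

The single change between the two structures sits at one ring position: the methoxy member has a methoxy group on the ring carbon next to C1, and the 3,5-difluorophenyl member has a 3,5-difluorophenyl group on that same carbon, attached through a carbon-carbon bond between the two rings. That ring carbon is unlabelled and neither gains nor loses a bond in either reaction. Its neighbour C1 is a reacting atom. The two fluorines of the 3,5-difluorophenyl member stand on the second ring, each on a carbon meta to the bond between the rings.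

Everything else is shared. Each reactant is an aryl dithiocarbonate: C1 of the benzene ring is bonded to O4, O4 is bonded to C7, and C7 has a double bond to S5 plus a methylthio group. In both reactions the C1-S5 bond forms and the C1-O4 bond breaks. The O4-C7 bond rises to a double bond, and the C7-S5 bond drops to a single bond. The methylthio group stays on C7, untouched by the drawn bond changes. Each product is again a dithiocarbonate, now with the aryl ring on S5, two sulfurs on C7, and a double bond from C7 to O4.

A barrier means, for both members, the height above the reactant at its lowest located minimum; the numbers compared are electronic energies in the gas phase; the energies at both levels rest on the geometries optimised at B3LYP-D3(BJ)/def2-SVP; no lower barrier is named where the two lie within 1.0 kcal/mol.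

At B3LYP/def2-SVP the calculation gives 41.5 kcal/mol for the methoxy member and 40.4 kcal/mol for the 3,5-difluorophenyl member, a gap of 1.1 kcal/mol with the 3,5-difluorophenyl member as the lower.

At B3LYP-D3(BJ)/def2-SVP the barrier is 41.5 kcal/mol for the methoxy member and 40.7 kcal/mol for the 3,5-difluorophenyl member; at 0.8 kcal/mol apart the two are too close to call.

The barriers move by 0.0 kcal/mol for the methoxy member and by +0.3 kcal/mol for the 3,5-difluorophenyl member between B3LYP/def2-SVP and B3LYP-D3(BJ)/def2-SVP; with its sign, as the 3,5-difluorophenyl member's barrier less the methoxy member's, the gap reads -1.1 kcal/mol and then -0.8 kcal/mol: a move of 0.3 kcal/mol.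

Among 160 counted pairs that 145 reactions of the class form, a gap moves by 0.1 kcal/mol in the median where a barrier moves by 0.3 kcal/mol (sizes alone), and by 0.5 kcal/mol or less in eight pairs of ten; taken over the 48 pairs whose gap is called at B3LYP/def2-SVP: the same order at B3LYP-D3(BJ)/def2-SVP in 39, the other order in none, too close to call in 9; this pair is among those counted.

Should a further pair of this class come up, the estimate of the gap at B3LYP-D3(BJ)/def2-SVP is the gap at B3LYP/def2-SVP, to within 0.5 kcal/mol in eight cases of ten; a barrier by itself moves by 0.3 kcal/mol in the median, at least twice as far as a gap (0.1 kcal/mol); these numbers leave aside how near either level comes to the truth.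

This pair's gap moves by 0.3 kcal/mol, within the allowance of 0.5 kcal/mol; the order of the two is called at B3LYP/def2-SVP and too close to call at B3LYP-D3(BJ)/def2-SVP.

How often such an estimate holds was counted on some computed cases of the class; for further cases it may hold less often.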